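`[CH2:2]=[S+:6][O-:5].C/[CH:4]=[CH:3]\C=O`

How far along its path from the complex of the two partners to the product does the saddle point of this step lie, and where does that place it among the steps of its class?

The ring of atoms in which the bonds change consists of C2, S6, O5, C4 and C3, five atoms at the saddle point, and the reaction as drawn is `[CH2:2]=[S+:6][O-:5].C/[CH:4]=[CH:3]\C=O>>C[C@H:4]1[O:5][S:6][CH2:2][C@H:3]1C=O`. As drawn, from left to right, this step is a 1,3-dipolar cycloaddition of a sulfine (a thiocarbonyl oxide) to an alkene.

The sulfine `[CH2:2]=[S+:6][O-:5]` contributes three atoms of that ring. C2, a methylene end with two hydrogens, is doubly bonded to S6, and S6 carries O5 by a single bond. As drawn, S6 has a formal positive charge and O5 a formal negative charge. The alkene `C/[CH:4]=[CH:3]\C=O` contributes the other two atoms, C3 and C4, joined by a double bond. C4 bears a methyl group and one hydrogen. C3 bears one hydrogen and a formyl group, whose carbonyl carbon is bonded to C3 and takes no part in the bond changes. As drawn, the methyl group and the formyl group are cis on that double bond.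

The product `C[C@H:4]1[O:5][S:6][CH2:2][C@H:3]1C=O` is a saturated ring of five atoms in which oxygen and sulfur are neighbours. Walking round it from O5, one meets S6, C2, C3 and C4, and C4 closes back on O5. The methyl group stays on C4 and the formyl group on C3, and both of these carbons are stereocentres as drawn. C2 is a ring methylene between S6 and C3.

Two bonds form. The new bond C2-C3 joins the methylene end to the carbon that bears the formyl group, and the new bond O5-C4 joins the oxygen to the carbon that bears the methyl group. C2-S6 drops to a single bond, and C3-C4 drops to a single bond. S6-O5 is drawn as a single bond on both sides of the arrow. The formal charges on S6 and O5 are gone in the product, which is neutral at every atom as drawn. The saddle point in the calculation has the exo shape, with the formyl group s-cis to the reacting C3-C4 double bond.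

How far a bond has come means the share that it has made of its change in Wiberg bond order between the path's two ends; energies are electronic, at B3LYP-D3(BJ)/def2-SVP, in the gas phase, counted from the complex of the two partners. This step's barrier is 14.8 kcal/mol and its reaction energy -33.8 kcal/mol. The saddle point in numbers: C2-C3 2.32 Å (bond order 0.32) and O5-C4 2.04 Å (bond order 0.37). On the mean the two forming bonds have come 35% of their way at the saddle point; the 299 steps of its class computed alike show a median of 37%, eight of ten between 33% and 39%: this step lies inside that span. Cut in two at their median reaction energy, -30.6 kcal/mol, these steps part so: the more downhill half has its saddle points at a median of 36%, the other half at 38%: in this class the bonds have come less far at the saddle points of the more downhill steps; this step is of the more downhill half. Three classes computed alike, in the order of their median reaction energies, each with that median and with the median of how far the bonds have come at its saddle points: a Diels-Alder reaction, 3,848 steps: -34.9 kcal/mol, 35%; this step's class, 299 steps: -30.6 kcal/mol, 37%; a Nazarov cyclisation, 34 steps: -2.8 kcal/mol, 45%. Eight of ten or more of the steps of this step's class keep within 4 points of its median; allow for as much on a next step of the class; less far the more downhill that next step is. Oxidised sulfur needs a larger basis than def2-SVP. On the same geometries the more reliable ωB97M-V/def2-TZVP gives this step a barrier of 22.1 kcal/mol and a reaction energy of -29.6 kcal/mol. At ωB97M-V/def2-TZVP the median reaction energy for this step's class would be about -27 kcal/mol in place of -30.6 kcal/mol.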